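Student: How do these two molecules join up, and how high is the barrier?

Tutor: Begin with the drawing, `Cc1ccc([N:5]=[N+:2]=[N-:3])cc1.O=C1OC(=O)[CH:9]=[CH:1]1>>Cc1ccc([N:5]2[N:2]=[N:3][C@H:9]3C(=O)OC(=O)[C@@H:1]23)cc1`. On the left, a chain of three nitrogens has N2 in the middle with a formal plus charge and N3 at the open end with a formal minus charge. N5, at the other end, carries a benzene ring, and that ring has a methyl group para to N5. In the second molecule, C1 and C9 share a double bond. Each of these carbons carries one hydrogen and one carbonyl group. The two carbonyl groups are linked through one oxygen, in a five-membered ring.

As drawn, from left to right, this step is a 1,3-dipolar cycloaddition of an azide to an alkene. Partner A is `Cc1ccc([N:5]=[N+:2]=[N-:3])cc1`, which bears N2, N3 and N5, and partner B is `O=C1[CH:1]=[CH:9]C(=O)O1`, which bears C1 and C9. Two bonds form, N5-C1 and N3-C9, and the product holds a new five-membered ring of three nitrogens and two carbons. N5-N2 and C1-C9 each drop to a single bond.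

Do the two new bonds form at the same time, or does one run ahead? At the transition state, the reacting atoms form a ring of five, and the optimised structure has 2.05 Å for N5-C1 and 2.07 Å for N3-C9 at the transition state. For comparison, the finished ring has N5-C1 at 1.46 Å at the product end of the path and N3-C9 at 1.49 Å.

To follow the bonds themselves, a definition helps: by bond order is meant the Wiberg bond order in the IAO basis, by charge the IAO charge, at B3LYP-D3(BJ)/def2-SVP. At the transition state, N3-C9 and N5-C1 are about equally far along. Along the path N3-C9 and N5-C1 change together, and the path runs in one stage.

Where between the two ends does this point lie? The transition state is central, and the two forming bonds have made 40% of their change in bond order on average at the transition state. The bonds present from the start carry a C1-C9 bond order of 1.40, an N5-N2 bond order of 1.39 and an N2-N3 bond order of 2.08.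

Which partner gives electrons? In the calculation, partner A has given up 0.09 e of charge at the transition state, and partner B has taken up 0.09 e of charge at the transition state. The frontier orbitals of the two partners speak to the same question: the gap from the HOMO of partner B to the LUMO of partner A at B3LYP-D3(BJ)/def2-SVP, 7.3 eV, is larger than the gap from the HOMO of partner A to the LUMO of partner B at B3LYP-D3(BJ)/def2-SVP, 2.8 eV.

Now for the energies. Unless the sentence names something else, read every energy as electronic energy at ωB97M-V/def2-TZVP on geometries from B3LYP-D3(BJ)/def2-SVP in the gas phase and every barrier as measured from the complex of the two partners. How high is the climb? The calculation gives a barrier of 20.6 kcal/mol in electronic energy above the complex of the two partners at ωB97M-V/def2-TZVP//B3LYP-D3(BJ)/def2-SVP in the gas phase.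

What does it cost to bend each partner into its shape at the saddle point? Here, the electronic distortion energy of partner B at B3LYP-D3(BJ)/def2-SVP in the gas phase, 9.2 kcal/mol, is smaller than that of partner A, 23.3 kcal/mol.

And where does the step end? The path closes with a reaction energy that comes to -19.3 kcal/mol in electronic energy between the minima at the two ends of the path at ωB97M-V/def2-TZVP//B3LYP-D3(BJ)/def2-SVP in the gas phase.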